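How far along its path does the saddle point of the step `CCC[C:7](=[O:1])[CH:10]=[C:3]=[O:4].CO[C:8]#[CH:2]>>CCC[c:7]1[o:1][c:8](OC)[cH:2][c:3](=[O:4])[cH:10]1` lie, and how does that position go with the reaction energy, within the class of this step and from class to class?

A propyl group sits on C7, the carbon next to the reacting oxygen O1. O1 is the oxygen of a ketone carbonyl group, doubly bonded to C7, and C7 is joined by a single bond to C10. C10 bears one hydrogen and has a double bond to C3. C3, the other reacting atom of this partner, is the central carbon of the ketene unit, with a second double bond, to O4. It carries no hydrogen and no carbon substituent beyond C10. In the second partner, C8 carries a methoxy group and C2 carries one hydrogen, and a triple bond joins the two, so this alkyne has one end with an oxygen substituent and one end with a hydrogen.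

As drawn, from left to right, this step is a [4+2] cycloaddition of an alpha-oxoketene with an alkyne to a 4H-pyran-4-one.

Two bonds form in this step, and each joins one partner to the other. O1-C8 forms between the carbonyl oxygen and the methoxy-bearing carbon. C3-C2 forms between the central ketene carbon and the hydrogen-bearing alkyne carbon. The product `CCC[c:7]1[cH:10][c:3](=[O:4])[cH:2][c:8](OC)[o:1]1` is a ring of six atoms, which runs O1, C8, C2, C3, C10, C7 and back to O1. Inside that ring, O1-C7 drops to a single bond and C10-C3 drops to a single bond, while C7-C10 rises to a double bond. The triple bond C8-C2 becomes a double bond. C3-O4 is drawn double on both sides of the arrow, and O4 ends as the oxygen of a ring carbonyl group on C3. No atom leaves: everything in the two partners is found in the product. The propyl group stays on C7 and the methoxy group stays on C8, which now stands between O1 and C2. C2 and C10, the two ring carbons on either side of C3, each keep their one hydrogen.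

Counted from the complex of the two partners, the energies are electronic, at B3LYP-D3(BJ)/def2-SVP in the gas phase; how far a bond has come is measured by the share made of its change in Wiberg bond order from end to end of the path. The barrier comes to 11.8 kcal/mol, the reaction energy to -65.8 kcal/mol. At the saddle point O1-C8 measures 2.64 Å (bond order 0.03) and C3-C2 measures 2.09 Å (bond order 0.32). On the mean the two forming bonds have come 16% of their way at the saddle point; the 286 steps of its class computed alike show a median of 24%, eight of ten between 15% and 27%: this step lies at the lower edge of that span, within a point of its end. Cut in two at their median reaction energy, -58.4 kcal/mol, these steps part so: the more downhill half has its saddle points at a median of 23%, the other half at 25%: in this class the bonds have come less far at the saddle points of the more downhill steps; this step is of the more downhill half. Three classes, computed alike and ordered by their median reaction energies, each with that median and, behind it, the median of how far the bonds have come at its saddle points: this step's class, 286 steps: -58.4 kcal/mol, 24%; a 1,3-dipolar cycloaddition of a nitrone to an imine, 70 steps: -11.9 kcal/mol, 44%; a retro-Diels-Alder loss of an alkene from a bicyclooctadiene to an arene, 115 steps: -5.2 kcal/mol, 51%. Over the steps of this step's class the bond in O1-C8's place is the further along at the saddle point in 0 of every 100, the one in C3-C2's place in 66; in 34 the two are level or no call can be made; in this step C3-C2 is the further along. On a next step of this step's class allow for 9 points to either side of the class's median: eight of ten or more of its steps lie within that; less far the more downhill that next step is.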